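`C[C:3]([CH:9]=[CH2:1])=[CH2:2].C[C:7]([N+](=O)[O-])=[CH2:6]`

Six atoms make up the ring in which the bonds change: C1, C9, C3, C2, C6 and C7, in that order, with C7 joined back to C1 to close the circuit. The transition state that holds this ring is exo. Four of the six atoms belong to the diene `C[C:3]([CH:9]=[CH2:1])=[CH2:2]`, and the other two belong to the alkene `C[C:7]([N+](=O)[O-])=[CH2:6]`.

In the diene, one double bond runs from C2 to C3, another runs from C9 to C1, and a single bond links C3 to C9. C1 and C2 are the two methylene ends of this chain. C9 carries one hydrogen, and C3 carries a methyl group, the only substituent on the diene. In the alkene, C6 is a methylene end, while C7 carries two groups: a methyl group and a nitro group. The nitro group is bound to C7 through its nitrogen, which bears a formal positive charge, and one of its oxygens bears a formal negative charge.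

The overall change is `C[C:3]([CH:9]=[CH2:1])=[CH2:2].C[C:7]([N+](=O)[O-])=[CH2:6]>>C[C:3]1=[CH:9][CH2:1][C@@:7](C)([N+](=O)[O-])[CH2:6][CH2:2]1`. Two bonds form in this step: C1-C7 forms between a methylene end of the diene and the disubstituted carbon of the alkene, and C2-C6 forms between the other methylene end of the diene and the methylene end of the alkene. C9-C3 rises to a double bond. C1-C9, C3-C2 and C7-C6 each drop to a single bond.

The product `C[C:3]1=[CH:9][CH2:1][C@@:7](C)([N+](=O)[O-])[CH2:6][CH2:2]1` is a six-membered carbocycle with one ring double bond, which lies between C3 and C9. The methyl group stays on C3, now an alkene carbon of the ring. C7 keeps both its methyl group and its nitro group and has become a quaternary ring carbon, drawn with one configuration. C1, C2 and C6 are ring methylene carbons. On the ring, C3 and C7 stand opposite each other, with C9 and C1 on one side between them and C2 and C6 on the other.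

A card of this reaction's class is counted over 38 reactions that we have computed ourselves, each with a path that joins its two ends; each is, as drawn, a Diels-Alder reaction; all of them are computed here along the path that puts the dienophile's carbonyl, cyano or nitro group exo (away from the diene's inner carbons) and places the carbon that bears it 1,4 to the diene's substituted carbon on the new ring, and pair a 2-substituted open-chain diene with a 1,1-disubstituted alkene. The level is ωB97M-V/def2-TZVP//B3LYP-D3(BJ)/def2-SVP in the gas phase, the energies are electronic, and a barrier counts from the separated molecules. The card's barriers have a median of 16.8 kcal/mol; eight of ten lie between 14.9 kcal/mol and 18.5 kcal/mol. The card's test on itself: each member is left out in turn and given the median of the others; the mean absolute error is 1.4 kcal/mol, and 82% of the estimates lie within two kcal/mol. This reaction's own estimate, made without it, is 16.6 kcal/mol. Computed for this reaction itself, the barrier is 18.0 kcal/mol. Among the card's barriers this one lies inside the span that holds eight of ten. The estimate is 1.4 kcal/mol too low; this miss is about as large as the card's mean error, 1.4 kcal/mol. At the saddle point, for C1-C7 the card's middle eight tenths run from 2.51 Å to 2.79 Å, the card's estimate is 2.62 Å, the calculated length 2.51 Å; for C2-C6 the card's middle eight tenths run from 1.99 Å to 2.09 Å, the card's estimate is 2.03 Å, the calculated length 2.08 Å. The saddle point is early, judged by how far the bond changes have come.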